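In `CO[C:1](C)=[C:7]=O.CC(F)=[C:8]=[O:6]>>CO[C@:1]1(C)[C:7](=O)[O:6]/[C:8]1=C(\C)F`, a methoxy group and a methyl group sit on C1, the end carbon of the left-hand ketene. C1 is double-bonded to C7, the central carbon of that ketene, and C7 carries no group beyond its own doubly bonded oxygen. The right-hand ketene is built along the same lines with other groups. Its central carbon is C8, double-bonded to O6 on one side and, on the other, to an end carbon that bears a fluorine atom and a methyl group. So the methoxy group stands directly on a reacting atom, while the fluorine atom and the second methyl group stand one atom away from C8.

The product side says what has to happen to these four atoms. C1-C8 forms, and C7-O6 forms. In the same step, C1-C7 drops to a single bond and C8-O6 drops to a single bond. The left-hand ketene thus reacts at its carbon-carbon double bond and the right-hand ketene at its carbon-oxygen double bond, and each gives two neighbouring atoms to the new ring. That ring, as drawn, has four members, with C1, C7, O6 and C8 around it. The product is a lactone: C7 holds its oxygen as a carbonyl group and is bonded to O6. C1 ends up as a ring carbon bearing the methoxy group, the methyl group, C7 and C8, four different neighbours, and the product is drawn with one configuration there. C8 stays doubly bonded to the carbon with the fluorine atom and the methyl group, and that double bond lies outside the ring. How high is the barrier on the way to this product?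

Energies are electronic, at B3LYP-D3(BJ)/def2-SVP; the barrier is counted from the complex of the two partners; each number in a solvent rests on single points at the gas-phase geometries and is set against the gas phase; 0.5 kcal/mol or less counts as about the same. For this step the calculation finds a barrier of 9.7 kcal/mol in the gas phase. With the conductor-like model, acetonitrile lowers the barrier by 1.4 kcal/mol; toluene lowers it by 0.8 kcal/mol. With SMD, acetonitrile lowers the barrier by 1.5 kcal/mol; toluene lowers it by 0.8 kcal/mol. The conductor-like model and SMD lie within 0.5 kcal/mol of each other in the barrier, for each solvent. By charge is meant the IAO charge. As drawn, the labelled atoms are C1 and C7 of the left-hand ketene and C8 and O6 of the right-hand ketene, and at them C1-C8 forms, C7-O6 forms, C1-C7 drops to a single bond and C8-O6 drops to a single bond. Signs aside, the labelled atoms bear 0.25 e more charge at the transition state than at the reactant end of the path. In every 100 steps computed alike whose labelled atoms bear over 0.10 e more charge, signs aside, at the transition state, acetonitrile in the conductor-like model lowers the barrier in 64, raises it in 15 and leaves it about the same in 21: this step belongs to the 64 with the lower barrier; in SMD acetonitrile lowers this step's barrier.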